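`CO[c:5]1[cH:4][cH:8]o[cH:9]1.COC(OC)[CH:7]=[O:1]`

Both reactions start from `CO[c:5]1[cH:4][cH:8]o[cH:9]1`, a furan whose ring carbons C8 and C9 are bonded to the ring oxygen and whose methoxy group sits on C5, next to C9. The second partner is an aldehyde, with C7 as its carbonyl carbon and O1 as its carbonyl oxygen. It is `COC(C=O)OC` in the dimethoxymethyl member and `O=CC(F)F` in the difluoromethyl member. The whole step for the first of these is drawn as `CO[c:5]1[cH:4][cH:8]o[cH:9]1.COC(OC)[CH:7]=[O:1]>>COC(OC)[C@H:7]1[C@H:8]2O[C@H:9]([C:5](OC)=[CH:4]2)[O:1]1`, and for the second as `CO[c:5]1[cH:4][cH:8]o[cH:9]1.FC(F)[CH:7]=[O:1]>>CO[C:5]1=[CH:4][C@@H:8]2O[C@H:9]1[O:1][C@H:7]2C(F)F`. Two bonds form, C8-C7 and C9-O1. C7-O1 drops to a single bond, and C4-C5 rises to a double bond. The one change between the members stands directly on C7, an atom that gains a bond: its substituent is a carbon bearing two methoxy groups in one case and two fluorines in the other.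

The forecaster reasoned that the reaction would be governed by the gap between the filled orbital of the furan and the empty orbital of the carbonyl. It reasoned that a stronger pull of electrons from C7 should give a lower barrier. The forecaster argued that the two fluorines should lower the empty orbital and make C7 more electrophilic toward C8. The two oxygens of the dimethoxymethyl group were expected to withdraw far less strongly. The forecaster concluded that the difluoromethyl member would have the lower barrier. It also guessed a figure for the gap.

Unless something else is named, an energy here is an electronic energy at ωB97M-V/def2-TZVP on geometries from B3LYP-D3(BJ)/def2-SVP in the gas phase and a barrier is counted from the separated molecules. The blind forecast that the difluoromethyl member would have the lower barrier holds: the barrier in electronic energy above the separated molecules at ωB97M-V/def2-TZVP//B3LYP-D3(BJ)/def2-SVP in the gas phase for the difluoromethyl member, 17.3 kcal/mol, is lower than that for the dimethoxymethyl member, 20.5 kcal/mol. On the size of the separation, the blind forecast of 4.0 kcal/mol for the gap by which the difluoromethyl member would lie below the other, both barriers taken in electronic energy above the separated molecules at ωB97M-V/def2-TZVP//B3LYP-D3(BJ)/def2-SVP in the gas phase, came out 0.8 kcal/mol too large, which counts as a hit. Stated from one member to the other, the barrier in electronic energy above the separated molecules at ωB97M-V/def2-TZVP//B3LYP-D3(BJ)/def2-SVP in the gas phase of the dimethoxymethyl member lies 3.2 kcal/mol above that of the difluoromethyl member.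

The transition states come next. At each of them the reacting atoms form a ring of six atoms, and each is exo. By bond order is meant the Wiberg bond order in the IAO basis, by charge the IAO charge, at B3LYP-D3(BJ)/def2-SVP. The bond to ask about is C8-C7, the new bond at the carbon that carries the varied group, and then C9-O1 at the oxygen. For this pair of forming bonds, at the transition state of the dimethoxymethyl member, C8-C7 is further along than C9-O1, and at the transition state of the difluoromethyl member, C8-C7 is further along than C9-O1. The two members are about the same in the share of its change in bond order that C8-C7 has made, the share of its change in bond order that C9-O1 has made, the charge on C8, the charge on C9, the charge on C7 and the charge on O1, all at the transition state. As for the place of the saddle point on the path, the transition state is central in both members.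

The step ends at `COC1=C[C@@H]2O[C@H]1O[C@H]2C(OC)OC` for the dimethoxymethyl member and at `COC1=C[C@@H]2O[C@H]1O[C@H]2C(F)F` for the difluoromethyl member. For these end points, the reaction energy in electronic energy between the separate, relaxed molecules of the two sides at ωB97M-V/def2-TZVP//B3LYP-D3(BJ)/def2-SVP in the gas phase for the dimethoxymethyl member, -8.2 kcal/mol, is higher than that for the difluoromethyl member, -11.2 kcal/mol. For the method that supplied the geometries, the barrier in electronic energy above the separated molecules at B3LYP-D3(BJ)/def2-SVP in the gas phase for the difluoromethyl member, 14.6 kcal/mol, is lower than that for the dimethoxymethyl member, 18.3 kcal/mol.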